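A student asks: in `[CH2:2]=[N+:5]=[N-:9].CC(=O)N[C:8](C)=[CH2:1]>>CC(=O)N[C@@:8]1(C)[CH2:2][N:5]=[N:9][CH2:1]1`, which bonds have to be made and broken, and what can be said of the barrier of this step?

The step drawn here, read from left to right, is a 1,3-dipolar cycloaddition of a diazo compound to an alkene.

Two bonds have to be made: C2-C8 and N9-C1. Nothing has to be broken outright: C2-N5 drops to a single bond, and C8-C1 drops to a single bond. N5-N9 is drawn as a double bond on both sides of the arrow.

Now look at each molecule in turn. On the left stands diazomethane, `[CH2:2]=[N+:5]=[N-:9]`, a chain of three heavy atoms. C2 carries two hydrogens and is double-bonded to N5. N5 bears the formal positive charge and N9 the formal negative charge. C2 and N9 are the two ends of that chain, and each of them takes up a new bond.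

The other molecule, `[CH2:1]=[C:8](C)NC(C)=O`, holds the carbon-carbon double bond C8-C1. C1 is a methylene end with two hydrogens. C8 is the substituted end: it carries a methyl group and an amide nitrogen, and that nitrogen bears one hydrogen and an acetyl group. The amide group is drawn unchanged on both sides of the arrow, and so is the methyl group on C8.

The labels pair the ends: C2 bonds to C8, and N9 bonds to C1. The product, `CC(=O)N[C:8]1(C)[CH2:2][N:5]=[N:9][CH2:1]1`, is a five-membered ring of C8, C2, N5, N9 and C1 with a nitrogen-nitrogen double bond and no formal charges. C8 now bears the methyl group, the amide nitrogen, C2 and C1.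

On geometries from B3LYP-D3(BJ)/def2-SVP throughout: electronic energies in the gas phase, with barriers from the separated molecules.

This step's barrier reads 15.1 kcal/mol at B3LYP-D3(BJ)/def2-SVP and 17.9 kcal/mol at ωB97M-V/def2-TZVP, a move by +2.8 kcal/mol.

Its class, 633 steps computed alike, has a median of +4.0 kcal/mol for that change, with eight of ten from +3.2 kcal/mol to +5.8 kcal/mol: this step lies under the lower end of that span.

Add the class's median to a barrier at B3LYP-D3(BJ)/def2-SVP: in eight of ten or more of these steps the sum lay within 1.8 kcal/mol of the barrier at ωB97M-V/def2-TZVP; on a next step of the class allow for as much.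

Tried on this step: 19.1 kcal/mol expected, 17.9 kcal/mol found at ωB97M-V/def2-TZVP: off by 1.2 kcal/mol, inside the allowance.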